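`C[Se@:1](=[O:2])[C:3](C)(C)[CH2:6]Cc1ccco1>>C[Se:1][OH:2].C[C:3](C)=[CH:6]Cc1ccco1`

`C[Se@:1](=[O:2])[C:3](C)(C)[CH2:6]CC(F)(F)F>>C[Se:1][OH:2].C[C:3](C)=[CH:6]CC(F)(F)F`

As drawn, from left to right, either reaction is a selenoxide syn elimination.

The single change is the group at the end of the chain: a furan ring, bonded through the ring carbon next to its oxygen, in the 2-furyl member, and a trifluoromethyl group in the trifluoromethyl member. Everything else is drawn alike. In each reactant, selenium Se1 carries a methyl group, a double bond to oxygen O2 and a bond to the carbon C3. C3 bears two methyl groups and the chain, whose next carbon is the methylene C6. Beyond C6 stands one unlabelled methylene, and the changed group sits on it. That places the group on the carbon next to C6, and that carbon is itself no reacting atom. In both reactions, O2 takes H6 from C6: H6-O2 forms and H6-C6 breaks. C3-Se1 breaks too, and C6-C3 rises to a double bond. Each reaction gives two products. One is common to both: Se1 with its methyl group, singly bonded to O2, which now carries the former H6. The other is an alkene with the double bond between C3 and C6, two methyl groups on C3, and on C6 the methylene bearing the 2-furyl ring or the trifluoromethyl group.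

The zero of both barriers is the reactant at its lowest located minimum; one set of geometries, from B3LYP-D3(BJ)/def2-SVP, serves both levels; gaps of 1.0 kcal/mol or less are left uncalled; the numbers compared are electronic energies in the gas phase.

At B3LYP/def2-SVP the calculation gives 15.1 kcal/mol for the 2-furyl member and 16.3 kcal/mol for the trifluoromethyl member: the 2-furyl member has the lower barrier, by 1.2 kcal/mol.

At B3LYP-D3(BJ)/def2-SVP the barrier is 18.0 kcal/mol for the 2-furyl member and 17.3 kcal/mol for the trifluoromethyl member, a gap of 0.7 kcal/mol: too close to call.

Set against B3LYP/def2-SVP, B3LYP-D3(BJ)/def2-SVP moves the 2-furyl member's barrier by +2.9 kcal/mol and the trifluoromethyl member's by +1.0 kcal/mol; the trifluoromethyl member's barrier less the 2-furyl member's makes a gap of +1.2 kcal/mol before the change and of -0.7 kcal/mol after, a move of 1.9 kcal/mol.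

Taking the counted pairs of the class together, 76 pairs of 74 reactions, by size, the median move is 1.0 kcal/mol for a barrier and 0.6 kcal/mol for a gap, and eight gaps of ten move by 1.3 kcal/mol or less; of the 47 pairs with a called gap at B3LYP/def2-SVP the order is the same at B3LYP-D3(BJ)/def2-SVP for 39, the other way round for 2 and too close to call for 6; this pair is one of those counted.

If a further pair of this class is in question, the gap at B3LYP/def2-SVP carries over to B3LYP-D3(BJ)/def2-SVP as it is, within 1.3 kcal/mol in eight cases of ten; a single barrier moves further, though by less than twice as much: 1.0 kcal/mol in the median against 0.6 kcal/mol; the 1.3 kcal/mol comes from the spread of the gaps' moves and says nothing of the error of either level.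

Here the gap moves by 1.9 kcal/mol, which is beyond the allowance of 1.3 kcal/mol; the 2-furyl member has the lower barrier at B3LYP/def2-SVP; at B3LYP-D3(BJ)/def2-SVP the two are too close to call.

How often such an estimate holds was counted on some computed cases of the class; for further cases it may hold less often.

The barriers are better taken from ωB97M-V/def2-TZVP, which on the same geometries gives 25.4 kcal/mol for the 2-furyl member and 25.1 kcal/mol for the trifluoromethyl member.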